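`Oc1ccc(-c2nn(-c3ccc(O)cc3)cc2[CH:8]=[O:1])cc1.C/[CH:3]=[CH:11]\[N:2]1CCC[C@H]1[C:4](=O)[OH:10]`

Let us look at what surrounds the reacting atoms. In the substrate, C8 is an aldehyde carbon, double-bonded to O1 and attached to a pyrazole ring that carries two hydroxyphenyl groups. In the propanal proline enamine, C3 carries a methyl group and is double-bonded to C11, and C11 is bonded to N2 of a five-membered ring. The ring carbon next to N2 carries the carboxylic acid, with C4 as its carbon and H10 on O10. OrbMol v2, a neural network potential, gave the structures and energies.

Here is the step as drawn: `Oc1ccc(-c2nn(-c3ccc(O)cc3)cc2[CH:8]=[O:1])cc1.C/[CH:3]=[CH:11]\[N:2]1CCC[C@H]1[C:4](=O)[OH:10]>>C[C@@H:3]([C@H:8](c1cn(-c2ccc(O)cc2)nc1-c1ccc(O)cc1)[OH:1])/[CH:11]=[N+:2]1/CCC[C@H]1[C:4](=O)[O-:10]`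

In kind, the step is an addition of a proline enamine to an aldehyde.

Reading across the two sides, C8-C3 forms, O1-H10 forms and H10-O10 breaks. C11-C3 drops to a single bond, N2-C11 rises to a double bond and O1-C8 drops to a single bond. In the product, N2 bears a formal positive charge and O10 a formal negative one.

What should we anticipate from these structures? The forecaster pictured one concerted cyclic step with the acid proton moving to O1 as C3 attacks C8. It thought that the pyrazole ring should make C8 less electrophilic and raise the intrinsic cost. It reasoned that the acid should activate the carbonyl strongly and that the enamine should be a good donor. The methyl group on C3 would add a small penalty. The forecaster argued that contact between the partners should offset much of the intrinsic climb. It expected the tight cyclic arrangement to keep the developing charges close. The saddle point should lie only a little above the separated molecules.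

The forecaster judged that swapping a carbonyl double bond for a new carbon-carbon single bond should pay. It expected the bare charges of the product to cost energy. It reasoned that close ion pairing should recover much of that cost. The net result should be moderately downhill.

Now we want numbers, and the zero is the separated molecules, the scale gas-phase electronic energy, where nothing else is named.

The calculation finds a barrier that comes to 5.4 kcal/mol in electronic energy above the separated molecules. Only one starting conformer was followed. The energy of the saddle point was lowered by three tenths of a kcal/mol, a correction fitted to DFT for this class.

The blind forecast of 5.0 kcal/mol for the barrier in electronic energy above the separated molecules proved 0.4 kcal/mol too low, which counts as a hit.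

Now we change the kind of energy. Moving to free energy, the saddle point shows a barrier that comes to 21.6 kcal/mol in free energy (Grimme, 1 atm) above the separated molecules. Free energy (low modes after Grimme, 1 atm) in place of electronic energy raises the barrier, counted from the separated molecules, by 16.2 kcal/mol.

The standard state of a free energy for dissolved species is the fixed reference concentration at which every species is counted. Changing that reference gives a barrier that comes to 19.7 kcal/mol in free energy (Grimme, 1 M) above the separated molecules. Free energy (low modes after Grimme, 1 M) in place of electronic energy raises the barrier, counted from the separated molecules, by 14.3 kcal/mol.

From where do we count the barrier? Counted from the complex of the two partners the barrier in electronic energy is 11.3 kcal/mol higher than counted from the separated molecules. The saddle point then carries a barrier that comes to 16.7 kcal/mol in electronic energy above the complex of the two partners. Its free-energy counterpart is a barrier that comes to 17.8 kcal/mol in free energy (Grimme, 1 atm) above the complex of the two partners.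

Where does the step go? The step has a -8.8 kcal/mol reaction energy in electronic energy between the separate, relaxed molecules of the two sides.

The blind forecast of -9.0 kcal/mol for the reaction energy in electronic energy between the separate, relaxed molecules of the two sides proved 0.2 kcal/mol too low, which counts as a hit.

The step also has a 2.5 kcal/mol reaction energy in electronic energy between the minima at the two ends of the path. The potential stands in for ωB97M-V/def2-TZVPD.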